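On seeing `c1cc(C2(C=CC(=O)C=C2)[OH:9])c2c(cccc2)c1.c1c[n+:7]([C:6](=O)C)ccc1N(C)C.C(C)(=O)[O-:2]>>c1ccc2cccc(c2c1)C1(C=CC(=O)C=C1)[O:9][C:6](C)=O.[OH:2]C(=O)C.CN(C)c1cc[n:7]cc1` the forecaster thought that the acetate would act as a general base. The drawing shows an acyl transfer from an acyl pyridinium ion to an alcohol, with a carboxylate taking the proton. The forecaster saw the structures, the changing bonds, the method and what was asked, but no number.

In the substrate, O9 carries H9 and stands on a ring carbon that also bears a naphthyl group, opposite the ring ketone. In the acetyl dimethylaminopyridinium, C6 is the acetyl carbon, bonded to the ring nitrogen N7. O2 is an oxygen of the acetate. O9-C6 forms and H9-O2 forms, while C6-N7 breaks and O9-H9 breaks.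

The forecaster reasoned that the reactants would lie together as a tightly bound and strongly stabilised ion pair. It expected that this pair would have to reorganise at the saddle point. It reasoned that partly neutralising the charges should help. The forecaster thought that the large naphthyl group and the two vinylic arms of the dienone ring would hinder approach. It expected the dienone to make O9 a weaker nucleophile. The acetyl pyridinium should be highly electrophilic, but the dimethylamino group should make it less reactive than an unsubstituted pyridinium. The forecaster judged the height of the barrier by weighing these points.

The forecaster assumed that addition and proton transfer would be largely concerted. It reasoned that a neutral tertiary hydroxyl group could not add effectively without deprotonation. It expected the acetate to be a strong base. The proton should therefore sit closer to O2 than to O9. The forecaster expected C6-N7 to be clearly stretched, because the good leaving group would begin to depart as alkoxide character developed on O9.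

Now the calculation. Coordinates and energies were produced by the neural network potential OrbMol v2. The potential stands in for ωB97M-V/def2-TZVPD. Electronic energies were corrected by a small network trained on similar steps at the potential's target DFT level. Gas-phase electronic energy is meant, measured from the path's first minimum; at the start of the path the molecules lie together as one complex.

How high is the step? The computation returns an activation barrier of 9.9 kcal/mol. The blind forecast of 14.0 kcal/mol for the barrier ended up 4.1 kcal/mol too high. Across the step there is a reaction energy that comes to -11.4 kcal/mol from start to end of the path, the products staying together as one complex. Just one starting arrangement and conformer of the partners was followed.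

Now the proton. The reactant has an O9-H9 length of 1.01 Å at the path's reactant end. The saddle point has O9-H9 measuring 1.39 Å at the saddle and H9-O2 measuring 1.08 Å at the saddle point. The guess of 1.12 Å for H9-O2 was 0.04 Å too long. The product shows H9-O2 at 0.98 Å at the path's product end.

For the new carbon-oxygen bond, the saddle point has O9-C6 at 1.98 Å at the transition state, and the product has O9-C6 at 1.38 Å at the path's product end.

Bond orders are Wiberg values, computed with GFN2-xTB. The saddle point carries a bond order of 0.23 for O9-H9 in the transition state and a bond order of 0.61 for H9-O2. The other two changing bonds show a bond order of 0.32 for O9-C6 and a bond order of 0.82 for C6-N7.

For the bond to the pyridine nitrogen, the reactant has C6-N7 of length 1.47 Å at the path's reactant end, and the transition state has C6-N7 at 1.53 Å at the saddle point. The forecast of 1.85 Å for C6-N7 proved 0.32 Å too long. The electronic energies hold no zero-point energy, while a hydrogen moves in this step. At the end of this path the pyridine has left the carbon; a shallow tetrahedral adduct on the way is not ruled out at the reference level.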